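Look at the reactant `Clc1ccc([C@H:9]([O:1][CH:8]=[CH2:6])[CH:3]=[CH2:4])cc1` and read off what sits where. C9 is the busy carbon: it carries the para-chlorophenyl ring, the ether oxygen O1, and the vinyl group made of C3 and C4. On the other side of O1 you find a second vinyl group, made of C8 and C6. Count along the chain from C4 through C3, C9, O1 and C8 to C6, and you have six atoms with a methylene end at each terminus. Now compare the product `Clc1ccc(/[CH:9]=[CH:3]/[CH2:4][CH2:6][CH:8]=[O:1])cc1`. The bond C6-C4 forms. The bond O1-C9 breaks. C8-O1 rises to a double bond, which gives the aldehyde, and C9-C3 rises to a double bond next to the aryl ring. C6-C8 drops to a single bond, and C3-C4 drops to a single bond. At the transition state the six reacting atoms make a ring, and its shape is a chair.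

What would you say with nothing but these drawings? The forecaster reasoned that a cyclic shift of this kind should pass over a single transition state with no intermediate. The forecaster argued that the aryl group on C9 should stabilise the character developing there as the oxygen leaves, and that the oxygen lone pairs should help on the vinyl ether side. It therefore expected the breaking of the carbon-oxygen bond to run ahead of the making of the carbon-carbon bond. The forecaster judged that the transition state should sit midway, since the conjugation of the new alkene with the arene was expected to come only afterwards. For the barrier, it expected the aryl group to bring the value somewhat below that of an unsubstituted ether of the same kind.

Now follow the path itself. Two conventions before any number: unless something else is named, an energy here is an electronic energy at B3LYP-D3(BJ)/def2-SVP in the gas phase, and a barrier is counted from the minimum at the reactant end of the path, and the bond orders are of Wiberg's kind, in the IAO basis.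

Where is the top of the climb? In the calculation the transition state lies at 42% of the stretch of the path in which the bonds change. Keep your eye on the ends of the six-atom chain and on the ether link just past that place: at 49% of the stretch of the path in which the bonds change the electronic energy at B3LYP-D3(BJ)/def2-SVP in the gas phase is 21.9 kcal/mol above the minimum at the reactant end of the path, with C6-C4 at 2.42 Å (bond order 0.33), O1-C9 at 2.04 Å (0.31). On the location of the saddle point, the blind forecast that the transition state would be central holds: judged by how far the bond changes have come, the transition state is central.

Which of these is further on at the top? The bond orders say that at the transition state, O1-C9 is further along than C6-C4. You can pin that down for each bond separately: O1-C9 is half changed at 37% of the stretch of the path in which the bonds change, whereas C6-C4 is half changed at 61% of that stretch. As to the sequence, the blind forecast that O1-C9 would change before C6-C4 along the path holds: along the path C6-C4 lags behind O1-C9. The forecast that the path would run in one stage holds: along the path the bonds change in one stage.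

How do things stand near the product end of the path? There, at 96% of the stretch of the path in which the bonds change the electronic energy at B3LYP-D3(BJ)/def2-SVP in the gas phase is 6.8 kcal/mol below the minimum at the reactant end of the path, with C6-C4 at 1.68 Å (bond order 0.90), O1-C9 at 2.41 Å (0.04).

That leaves the height of the climb. The path has a barrier in electronic energy above the minimum at the reactant end of the path at B3LYP-D3(BJ)/def2-SVP in the gas phase that comes to 22.5 kcal/mol. A single-point energy on the same geometries yields a barrier in electronic energy above the minimum at the reactant end of the path at ωB97M-V/def2-TZVP//B3LYP-D3(BJ)/def2-SVP in the gas phase that comes to 28.8 kcal/mol. Set against the path's own level, the blind forecast of 26.0 kcal/mol for the barrier in electronic energy above the minimum at the reactant end of the path at B3LYP-D3(BJ)/def2-SVP in the gas phase was 3.5 kcal/mol too high.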